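Nothing goes on faith here, so the drawing comes first: `COC(=O)C[C:4]1([C:7](=[O:2])[N-:3][Cl:6])CCC1>>COC(=O)C[C:4]1([N:3]=[C:7]=[O:2])CCC1.[Cl-:6]`. The ring in the reactant has four carbon atoms. One of them, C4, also carries a methylene arm that ends in the ester group, and it holds C7 as well, which gives C4 four carbon neighbours. C7 is a carbonyl carbon, double-bonded to O2 and single-bonded to N3. N3 bears the formal negative charge, and Cl6 sits on it. As drawn, from left to right, this step is a Hofmann rearrangement of an N-haloamide anion to an isocyanate and a halide ion. On the right of the arrow, N3 stands on C4, C7 lies between N3 and O2 with a double bond to each, and Cl6 is a free ion. So C4-N3 forms, C4-C7 breaks and N3-Cl6 breaks, while C7-N3 rises to a double bond. The ester arm and the ring carbons appear unchanged on both sides of the arrow.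

The drawing stops there, and a sceptic wants the terms of the calculation stated. Here the level is B3LYP-D3(BJ)/ma-def2-SVP (with p functions on hydrogen) in a conductor-like polarizable continuum model of water, the energies are given in electronic energy and a barrier is counted from the minimum at the reactant end of the path, unless something else is named; the geometries were optimised in that medium too. By bond order is meant the Wiberg bond order in the IAO basis. The path runs in one stage.

Where on that path does the transition state lie? The transition state comes at 34% of the stretch of the path in which the bonds change. What do the bond changes themselves say of its position? Judged by how far the bond changes have come at the transition state, 42% on average (under 40% early, over 60% late), the transition state is central; the per cent of the stretch says where it lies on the way, which is another measure.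

Now take the three drawn bonds at that spot: how long are C4-N3, C4-C7 and N3-Cl6 there, what are their bond orders, and at what energy? At 34% of the stretch of the path in which the bonds change, the electronic energy at B3LYP-D3(BJ)/ma-def2-SVP (with p functions on hydrogen) in a conductor-like polarizable continuum model of water is 14.3 kcal/mol above the minimum at the reactant end of the path, with C4-N3 at 2.13 Å (bond order 0.23), C4-C7 at 1.74 Å (0.56), N3-Cl6 at 2.42 Å (0.33).

How high is the barrier, then? The calculation gives a barrier of 14.3 kcal/mol above the minimum at the reactant end of the path, in electronic energy at B3LYP-D3(BJ)/ma-def2-SVP (with p functions on hydrogen) in a conductor-like polarizable continuum model of water. Beside it stands a barrier of 21.9 kcal/mol above the minimum at the reactant end of the path, in electronic energy at ωB97M-V/def2-TZVP//B3LYP-D3(BJ)/ma-def2-SVP (with p functions on hydrogen) in a conductor-like polarizable continuum model of water.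

Do N3-Cl6 and C4-N3 change together, or one behind the other? Along the path C4-N3 lags behind N3-Cl6. Where does each of the two reach half of its change? N3-Cl6 reaches half of its change at 28% of the stretch of the path in which the bonds change, and C4-N3 reaches half of its change at 56% of that stretch. And at the transition state itself, which of the two stands in front? N3-Cl6 is further along than C4-N3 at the transition state.

One bond still wants checking. What remains of C4-C7, the link between C7 and the ring, at the close of the stretch, and where do C4-N3 and N3-Cl6 stand by then? At 99% of the stretch of the path in which the bonds change, the electronic energy at B3LYP-D3(BJ)/ma-def2-SVP (with p functions on hydrogen) in a conductor-like polarizable continuum model of water is 30.3 kcal/mol below the minimum at the reactant end of the path, with C4-N3 at 1.50 Å (bond order 0.87), C4-C7 at 2.16 Å (0.05), N3-Cl6 at 3.10 Å (0.01). From the point at 99% of that stretch the energy has 18.1 kcal/mol yet to fall to the minimum at the product end of the path. The step comes out with a reaction energy of -48.4 kcal/mol between the minima at the two ends of the path, in electronic energy at B3LYP-D3(BJ)/ma-def2-SVP (with p functions on hydrogen) in a conductor-like polarizable continuum model of water. On the same geometries the more reliable ωB97M-V/def2-TZVP gives this step a reaction energy of -41.2 kcal/mol.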